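In `[CH2:5]=[S+:2][O-:1]`, the positively charged sulfur S2 stands between a methylene end, C5, and a negatively charged oxygen, O1. In `c1cncc([C:3]#[CH:9])c1`, a pyridine ring sits on the alkyne carbon C3, and the other alkyne carbon, C9, carries one hydrogen. The reaction as drawn is `[CH2:5]=[S+:2][O-:1].c1cncc([C:3]#[CH:9])c1>>c1cncc([C:3]2=[CH:9][O:1][S:2][CH2:5]2)c1`. As drawn, from left to right, this step is a 1,3-dipolar cycloaddition of a sulfine (a thiocarbonyl oxide) to an alkyne. Two bonds form, C5-C3 and O1-C9, and C5-S2 drops to a single bond. The carbon-carbon triple bond of the alkyne becomes a double bond. The new five-membered ring holds C3, C9, O1, S2 and C5.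

From these structures, one would expect a fairly easy climb. The forecaster reasoned that the carbon-sulfur pi bond of the sulfine was weak and polarizable, and that the dipole was rather reactive. The distortion needed to reach the transition state should be moderate. Bending the terminal alkyne should add to that cost, and the forecaster took the oxygen end to be a weaker nucleophile than the carbon end, which is probably mistaken, as a sulfine's nucleophilic end is usually the oxygen. For the overall energy change, the forecaster reasoned that two new sigma bonds would replace the alkyne pi bond and the carbon-sulfur pi bond, and that the formal charges would be quenched. The weak sulfur-oxygen single bond kept in the ring would count against this gain. The forecaster expected the conjugated cyclic alkene in the product to add to the energy released.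

At the transition state, the reacting atoms form a ring of five atoms. Unless something else is named, an energy here is an electronic energy at ωB97M-V/def2-TZVP on geometries from B3LYP-D3(BJ)/def2-SVP in the gas phase, and a barrier is counted from the separated molecules. The calculation finds a barrier in electronic energy above the separated molecules at ωB97M-V/def2-TZVP//B3LYP-D3(BJ)/def2-SVP in the gas phase that comes to 23.9 kcal/mol. The blind forecast of 15.0 kcal/mol for the barrier in electronic energy above the separated molecules at ωB97M-V/def2-TZVP//B3LYP-D3(BJ)/def2-SVP in the gas phase came out 8.9 kcal/mol too low.

The same saddle point can be given other energies. With the saddle point and the minima on both sides kept as optimised at B3LYP-D3(BJ)/def2-SVP, the barrier in electronic energy above the separated molecules in the gas phase comes to 13.5 kcal/mol at B3LYP-D3(BJ)/def2-SVP, 19.9 kcal/mol at B3LYP/6-31G(d), 16.7 kcal/mol at M06-2X/6-31G(d) and 23.9 kcal/mol at ωB97M-V/def2-TZVP. Taken one at a time, in electronic energy in the gas phase, the change from B3LYP-D3(BJ)/def2-SVP to B3LYP/6-31G(d)//B3LYP-D3(BJ)/def2-SVP raises the barrier, counted from the separated molecules, by 6.4 kcal/mol. Likewise, in electronic energy in the gas phase, the change from B3LYP-D3(BJ)/def2-SVP to M06-2X/6-31G(d)//B3LYP-D3(BJ)/def2-SVP raises the barrier, counted from the separated molecules, by 3.2 kcal/mol.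

The continuum media come last. Going from the gas phase to a conductor-like polarizable continuum model of acetonitrile at B3LYP-D3(BJ)/def2-SVP, in electronic energy, raises the barrier, counted from the separated molecules, by 2.8 kcal/mol. Going from the gas phase to the SMD (solvation model based on density) continuum model of acetonitrile at B3LYP-D3(BJ)/def2-SVP, in electronic energy, raises the barrier, counted from the separated molecules, by 1.6 kcal/mol. Going from the gas phase to a conductor-like polarizable continuum model of toluene at B3LYP-D3(BJ)/def2-SVP, in electronic energy, raises the barrier, counted from the separated molecules, by 1.5 kcal/mol. Going from the gas phase to the SMD (solvation model based on density) continuum model of toluene at B3LYP-D3(BJ)/def2-SVP, in electronic energy, moves the barrier, counted from the separated molecules, by 0.7 kcal/mol, which counts as about the same.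

The step leads to the ring as drawn. The path closes with a -47.5 kcal/mol reaction energy in electronic energy between the minima at the two ends of the path at ωB97M-V/def2-TZVP//B3LYP-D3(BJ)/def2-SVP in the gas phase. Its two ends also show a -59.4 kcal/mol reaction energy in electronic energy between the minima at the two ends of the path at B3LYP-D3(BJ)/def2-SVP in the gas phase. The two sides give a -51.3 kcal/mol reaction energy in electronic energy between the separate, relaxed molecules of the two sides at ωB97M-V/def2-TZVP//B3LYP-D3(BJ)/def2-SVP in the gas phase. The blind forecast of -47.0 kcal/mol for the reaction energy in electronic energy between the separate, relaxed molecules of the two sides at ωB97M-V/def2-TZVP//B3LYP-D3(BJ)/def2-SVP in the gas phase came out 4.3 kcal/mol too high.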